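Start with the ring of atoms in which the bonds change, and read it off the reaction as drawn: `C/[CH:3]=[S+:1]/[O-:6].C[C:8]#[C:4]Br>>C[C@H:3]1[S:1][O:6][C:4](Br)=[C:8]1C`. At the saddle point the reacting atoms form a ring of five: C3, S1, O6, C4 and C8. What do you see on the left? S1 stands between C3 and O6, with a formal plus on S1 and a formal minus on O6. In the other molecule, C4 carries the bromine and C8 a methyl group. As drawn, from left to right, this step is a 1,3-dipolar cycloaddition of a sulfine (a thiocarbonyl oxide) to an alkyne.

Which bonds are new? Two bonds form, C3-C8 and O6-C4, and C3-S1 drops to a single bond. The triple bond C8-C4 of the alkyne stands as a double bond in the product, with the bromine on C4.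

Where does the geometry come from? The saddle point and the minima on both sides were optimised at B3LYP-D3(BJ)/def2-SVP, and every other level you meet here is a single point on those geometries. That leaves you two questions. How high is the barrier at each level? And how far does each number differ from the one at the geometry's own level?

One convention for all that comes: barriers are counted from the separated molecules; unless something else is named they are given in electronic energy, in the gas phase, at B3LYP-D3(BJ)/def2-SVP. The geometry's own level gives a barrier of 14.2 kcal/mol in electronic energy above the separated molecules at B3LYP-D3(BJ)/def2-SVP in the gas phase. Take the two single points that share a functional and differ in basis set, then the one with another functional. The first comes out with a barrier of 21.6 kcal/mol in electronic energy above the separated molecules at B3LYP/6-31G(d)//B3LYP-D3(BJ)/def2-SVP in the gas phase. The second comes out with a barrier of 21.9 kcal/mol in electronic energy above the separated molecules at B3LYP/def2-SVP//B3LYP-D3(BJ)/def2-SVP in the gas phase. The third carries a barrier of 24.6 kcal/mol in electronic energy above the separated molecules at M06-2X/def2-TZVP//B3LYP-D3(BJ)/def2-SVP in the gas phase.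

Now the two ends of the path, in the same order of levels. The geometry's own level has a -65.6 kcal/mol reaction energy in electronic energy between the separate, relaxed molecules of the two sides at B3LYP-D3(BJ)/def2-SVP in the gas phase. The first single point has a -57.5 kcal/mol reaction energy in electronic energy between the separate, relaxed molecules of the two sides at B3LYP/6-31G(d)//B3LYP-D3(BJ)/def2-SVP in the gas phase. The second has a -57.9 kcal/mol reaction energy in electronic energy between the separate, relaxed molecules of the two sides at B3LYP/def2-SVP//B3LYP-D3(BJ)/def2-SVP in the gas phase. The third has a -53.0 kcal/mol reaction energy in electronic energy between the separate, relaxed molecules of the two sides at M06-2X/def2-TZVP//B3LYP-D3(BJ)/def2-SVP in the gas phase.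

Now set each single point beside the geometry's own level, and you have your second answer. In electronic energy in the gas phase, the change from B3LYP-D3(BJ)/def2-SVP to B3LYP/6-31G(d)//B3LYP-D3(BJ)/def2-SVP raises the barrier, counted from the separated molecules, by 7.4 kcal/mol. For the second single point, in electronic energy in the gas phase, the change from B3LYP-D3(BJ)/def2-SVP to B3LYP/def2-SVP//B3LYP-D3(BJ)/def2-SVP raises the barrier, counted from the separated molecules, by 7.8 kcal/mol. And for the third, in electronic energy in the gas phase, the change from B3LYP-D3(BJ)/def2-SVP to M06-2X/def2-TZVP//B3LYP-D3(BJ)/def2-SVP raises the barrier, counted from the separated molecules, by 10.5 kcal/mol.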